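`C/[C:1](=[N:9]\O[CH:8]=[CH2:3])[NH2:2]`

Six atoms carry the whole change at the saddle point, and they form a ring there: C1, N2, H2, C3, C8 and N9. The starting material is `C=CO/N=C(\C)N`, written with labels as `C/[C:1](=[N:9]\O[CH:8]=[CH2:3])[NH2:2]`. N2 is the amino nitrogen on C1 and holds H2. N9 is doubly bonded to C1 and is linked through an oxygen to the vinyl carbon C8, whose partner C3 is the methylene end.

Reading round the ring, H2 leaves N2, meaning N2-H2 breaks, and it lands on the methylene end, where C3-H2 forms. C8 turns to the nitrogen and C8-N9 closes. C1-N2 rises to a double bond, C1-N9 drops to a single bond, and C8-C3 drops to a single bond. The product `[H]/[N:2]=[C:1](\C)[N:9]1O[CH:8]1[CH3:3]` holds a small ring of N9, the oxygen and C8, three atoms as drawn, with a methyl group on C8.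

The structures were optimised at B3LYP-D3(BJ)/def2-SVP, and the other levels are single points on them. How high is the barrier at each level? What does the step cost between its two ends? By how much does each of the other levels differ from the geometry's own?

A word on conventions: barriers are counted from the minimum at the reactant end of the path; unless something else is named they are given in electronic energy, in the gas phase, at B3LYP-D3(BJ)/def2-SVP.

For the climb to the saddle point, keeping the structures of the saddle point and of the minima on both sides as B3LYP-D3(BJ)/def2-SVP gave them, the barrier in electronic energy above the minimum at the reactant end of the path in the gas phase is 58.9 kcal/mol at B3LYP-D3(BJ)/def2-SVP, 60.7 kcal/mol at B3LYP/def2-SVP, 59.6 kcal/mol at M06-2X/def2-TZVP and 59.8 kcal/mol at ωB97M-V/def2-TZVP.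

Now the two ends of the path. With the geometry's own level the result is a 15.2 kcal/mol reaction energy in electronic energy between the minima at the two ends of the path at B3LYP-D3(BJ)/def2-SVP in the gas phase. Next to it stands a 16.3 kcal/mol reaction energy in electronic energy between the minima at the two ends of the path at B3LYP/def2-SVP//B3LYP-D3(BJ)/def2-SVP in the gas phase. The third entry is an 11.2 kcal/mol reaction energy in electronic energy between the minima at the two ends of the path at M06-2X/def2-TZVP//B3LYP-D3(BJ)/def2-SVP in the gas phase. The fourth is an 11.4 kcal/mol reaction energy in electronic energy between the minima at the two ends of the path at ωB97M-V/def2-TZVP//B3LYP-D3(BJ)/def2-SVP in the gas phase.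

Then the differences in the barrier, in the same order. Set against B3LYP-D3(BJ)/def2-SVP, B3LYP/def2-SVP//B3LYP-D3(BJ)/def2-SVP raises the barrier, counted from the minimum at the reactant end of the path, by 1.8 kcal/mol, both in electronic energy in the gas phase. Set against B3LYP-D3(BJ)/def2-SVP, M06-2X/def2-TZVP//B3LYP-D3(BJ)/def2-SVP moves the barrier, counted from the minimum at the reactant end of the path, by 0.8 kcal/mol, which counts as about the same, both in electronic energy in the gas phase. Set against B3LYP-D3(BJ)/def2-SVP, ωB97M-V/def2-TZVP//B3LYP-D3(BJ)/def2-SVP moves the barrier, counted from the minimum at the reactant end of the path, by 0.9 kcal/mol, which counts as about the same, both in electronic energy in the gas phase.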